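Three groups stand around the reacting atoms of the molecule on the left of `C/[N:6]=[C:4](\c1ccccn1)[O:1][c:2]1ccccc1>>C[N:6]([C:4](c1ccccn1)=[O:1])[c:2]1ccccc1`. A methyl group sits on N6, a pyridine ring and O1 sit on C4, and O1 carries a phenyl group, joined through the ring carbon C2. The pyridine ring is attached to C4 through the ring carbon next to its ring nitrogen. As drawn, from left to right, this step is a Chapman rearrangement.

The reactant is a phenyl imidate. In it, C4 has a double bond to N6 and a single bond to O1, and it has the pyridine ring as its third neighbour. N6 has two neighbours, the methyl carbon and C4, and it has a lone pair. O1 has two neighbours, C4 and C2. Read along the connections, the reacting atoms make one open chain, C2, O1, C4, N6, with the phenyl group at one end and the methyl group at the other.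

Four bonds change between the two sides of the reaction. C2-N6 forms, and it joins the two ends of that chain. C2-O1 breaks. O1-C4 rises to a double bond. C4-N6 drops to a single bond. The bond from C4 to the pyridine ring and the bond from N6 to the methyl group stay as drawn, and so do the bonds within both rings. Neither side of the reaction has a formal charge, and both sides contain the same atoms.

The product is a tertiary amide: C4 is now a carbonyl carbon with O1 as its oxygen, and N6 bears the methyl group, the phenyl group and that carbonyl carbon.

B3LYP-D3(BJ)/def2-SVP for energies, geometries and harmonic frequencies alike, an ideal gas at 298.15 K and 1 atm; in this class one molecule passes through the saddle point, and barriers count from the reactant at its lowest located minimum. The Gibbs free energy of activation is the electronic barrier plus the changes in zero-point energy and thermal enthalpy, plus the entropy term, which is minus the temperature times the change in entropy. The barrier goes from 39.1 kcal/mol in electronic energy to 38.9 kcal/mol in free energy: by -0.2 kcal/mol. 127 reactions counted for the class: a median correction of -1.0 kcal/mol, four in five between -1.7 kcal/mol and -0.5 kcal/mol; here it lies over that range. Among these reactions a correction of -1.0 kcal/mol brought the electronic barrier to the one in free energy, within a margin of 0.7 kcal/mol, in at least four cases in five. Here: 38.1 kcal/mol with the median correction, 38.9 kcal/mol by the calculation: 0.8 kcal/mol apart, outside the margin.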